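`COC(=O)Oc1ccccc1[C:9]1=[CH:6][C:10](=[O:4])[C:8](=[O:5])[O:2]1`

Read the groups off the drawing, and you will find an aryl ring on C9, one hydrogen on C6 and a carbonyl oxygen on each of C10 and C8, all in this step: `COC(=O)Oc1ccccc1[C:9]1=[CH:6][C:10](=[O:4])[C:8](=[O:5])[O:2]1>>COC(=O)Oc1ccccc1[C:9]([CH:6]=[C:10]=[O:4])=[O:2].[C-:8]#[O+:5]`. The step drawn here, read from left to right, is a loss of carbon monoxide from a furan-2,3-dione to an alpha-oxoketene.

What is the molecule on the left? You are looking at a five-membered ring with one oxygen atom in it. Going round from the ring oxygen O2, you meet C9, C6, C10 and C8, and C8 closes the ring back onto O2. C9 and C6 share the ring double bond. What about the aryl ring on C9? It is a benzene ring, and the carbon next to the point of attachment carries a methyl carbonate group through its oxygen atom. C8 has three partners: O2, C10 and its carbonyl oxygen O5.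

And on the right? You now have two separate molecules. One is an open chain in which C9 is a ketone carbon bearing O2 and the aryl ring. C9 is joined to C6, and C10 has two double bonds, one to C6 and one to O4. The other molecule is carbon monoxide, made up of C8 and O5.

Which bonds are gone? O2-C8 breaks, and C8-C10 breaks. Which bonds are new? You will find no pair of atoms joined on the right that was apart on the left. The remaining changes are changes of drawn order: O2-C9 rises to a double bond, C10-C6 rises to a double bond, C6-C9 drops to a single bond, and C8-O5 rises to a triple bond.

A reaction energy is the difference between the separate, relaxed molecules of the two sides; the geometries come from B3LYP-D3(BJ)/def2-SVP and stay the same at both levels; the comparison is of electronic energies in the gas phase. For this step the calculation gives a reaction energy of 20.4 kcal/mol at B3LYP/def2-SVP and of 23.7 kcal/mol at B3LYP-D3(BJ)/def2-SVP; that is a shift of +3.3 kcal/mol. In this class, with 350 steps counted, the median shift is +3.0 kcal/mol, with eight of ten between +2.6 kcal/mol and +3.2 kcal/mol; this step is among those counted and lies over that span. Given a further step of the class, its reaction energy at B3LYP/def2-SVP plus 3.0 kcal/mol stands for the one at B3LYP-D3(BJ)/def2-SVP, with a margin of 0.4 kcal/mol, that span's farthest reach from its median; that margin is on the change of level alone. For this step the rule yields 20.4 kcal/mol plus 3.0 kcal/mol, that is 23.4 kcal/mol; the calculation at B3LYP-D3(BJ)/def2-SVP has 23.7 kcal/mol; 0.3 kcal/mol apart, inside the margin; since the margin is the span's longer side, a step beyond the end nearer the median can still lie inside it. This step's reaction energy is better taken from ωB97M-V/def2-TZVP, which on the same geometries gives +15.0 kcal/mol.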